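In the drawn reaction `C/[N:7]=[C:1](\N)[C:3](=O)[C@@H:2](C)O>>C[N:7]1[C:3](=O)[C@@:1]1(N)[C@@H:2](C)O`, a methyl group sits on N7, an amino group on C1, a carbonyl oxygen on C3, and a methyl group, a hydroxyl group and one hydrogen on C2. Sorted by what happens to the bonds, this step stands with steps that start from one molecule, from a public data set, recomputed at one level, in which likewise a carbon-carbon bond forms, a carbon-nitrogen bond forms, a carbon-carbon bond breaks and a carbon-nitrogen double bond becomes a single bond. Membership goes by the changing bonds and by which of them share an atom, not by what else the molecule bears; the largest member has 10 non-hydrogen atoms. The reactant is an open-chain amidine whose imine carbon C1, double-bonded to N7, is joined through a single bond to the ketone carbon C3, and C3 in turn is joined to the secondary alcohol carbon C2. The C2-C3 bond breaks and a new C2-C1 bond forms, which moves C2 from C3 to the neighbouring C1. In the same step the C3-N7 bond forms and C1-N7 drops to a single bond. At the saddle point the reacting atoms C1, C2, C3 and N7 form a ring of four atoms. The product is a three-membered lactam with a new ring of N7, C1 and C3: the carbonyl carbon C3 now bears N7 in place of C2, and C1 bears the amino group and C2 outside the ring. C1 is a new stereocentre, with its configuration as drawn in the product. One level throughout, B3LYP-D3(BJ)/def2-SVP, gas phase, geometries and harmonic frequencies included; in this class one molecule passes through the saddle point; each barrier is taken from the minimum at the reactant end of the path. No vibration is ever at rest; what all of them keep at absolute zero is the zero-point energy, and its change enters the barrier. This step has an electronic barrier of 89.1 kcal/mol; with zero-point energy it stands at 86.6 kcal/mol: a correction of -2.5 kcal/mol. Four in five of 99 counted steps of the class show a correction from -3.3 kcal/mol to -1.5 kcal/mol, median -2.4 kcal/mol; this step's correction lies inside that range. An estimate for a further step of the class: its electronic barrier with 2.4 kcal/mol taken off, give or take 0.9 kcal/mol; at least four counted steps in five bear that out. Applied here the rule yields 86.7 kcal/mol, the calculation 86.6 kcal/mol; that leaves 0.1 kcal/mol, which is inside the margin.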